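Task: follow the step `COC(=O)[C:5]1=[CH:6][C@H:9]2[C:3](=O)[O:4][C@@H:11]1[CH:1]=[C:8]2C(F)F>>COC(=O)[c:5]1[cH:6][cH:9][c:8](C(F)F)[cH:1][cH:11]1.O=[C:3]=[O:4]` along its path from the reactant end to the product end and state how high its barrier stands.

Start with the reactant `COC(=O)[C:5]1=[CH:6][C@H:9]2[C:3](=O)[O:4][C@@H:11]1[CH:1]=[C:8]2C(F)F`. Its carbocycle has six atoms: C5, C6, C9, C8, C1 and C11. Two double bonds are drawn in that ring, C6-C5 and C8-C1. The methyl ester group sits on C5 and the difluoromethyl group on C8, and these two ring atoms stand opposite each other. C6 and C1 each carry one hydrogen. C9 and C11 are the bridgeheads, each with one hydrogen, and a lactone bridge of two atoms spans them: C9 is bonded to the carbonyl carbon C3, C11 to the ring oxygen O4, and O4 to C3. C9 thus has the difluoromethyl-bearing C8 as a neighbour, and C11 has the ester-bearing C5. The remaining ring neighbours are C6 on C9 and C1 on C11.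

On the right-hand side stand `COC(=O)[c:5]1[cH:6][cH:9][c:8](C(F)F)[cH:1][cH:11]1` and carbon dioxide, `O=[C:3]=[O:4]`. Two bonds break as drawn, C9-C3 and C11-O4, and the bridge leaves as carbon dioxide, in which O4-C3 rises to a double bond. C3 keeps its carbonyl oxygen as the second oxygen of that molecule. The six ring atoms stay bonded in the same sequence, and C9 and C11 each keep their hydrogen. The ring bonds C9-C6, C9-C8, C5-C11 and C11-C1 are drawn single in the reactant and belong to a benzene ring in the product.

The step drawn here, read from left to right, is a retro-Diels-Alder loss of carbon dioxide from the bicyclic adduct of a 2-pyrone and an alkyne.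

Two conventions come next. What follows is electronic energy at B3LYP-D3(BJ)/def2-SVP in the gas phase wherever nothing else is named, with each barrier counted from the minimum at the reactant end of the path. Throughout, the charges are IAO charges and the bond orders are of Wiberg's kind, in the IAO basis.

Look at the bridgeheads C9 and C11 and at their bonds into the bridge: 24% into the stretch of the path in which the bonds change, the electronic energy at B3LYP-D3(BJ)/def2-SVP in the gas phase stands at 13.2 kcal/mol above the minimum at the reactant end of the path; C9-C3 is 1.69 Å long (bond order 0.73), C11-O4 is 1.79 Å long (0.63).

Where does the transition state lie? The transition state comes at 36% of the stretch of the path in which the bonds change. The two breaking bonds have made 41% of their change in bond order at the transition state, on average: by that measure (under 40% early, over 60% late) it is central; where it lies on the way, in per cent of the stretch, is another measure.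

How high is the barrier? The calculation gives a barrier of 15.4 kcal/mol in electronic energy above the minimum at the reactant end of the path at B3LYP-D3(BJ)/def2-SVP in the gas phase. Beside it stands a barrier of 20.3 kcal/mol in electronic energy above the minimum at the reactant end of the path at ωB97M-V/def2-TZVP//B3LYP-D3(BJ)/def2-SVP in the gas phase.

The path runs in one stage.

Look again at the bonds from C9 and C11 into the bridge: 73% into the stretch of the path in which the bonds change, the electronic energy at B3LYP-D3(BJ)/def2-SVP in the gas phase stands at 3.9 kcal/mol below the minimum at the reactant end of the path; C9-C3 is 2.15 Å long (bond order 0.19), C11-O4 is 2.17 Å long (0.09).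

The point at 73% of that stretch is not the path's end: its energy stands 48.2 kcal/mol above the minimum at the product end of the path. The step as a whole carries a -52.1 kcal/mol reaction energy in electronic energy between the minima at the two ends of the path at B3LYP-D3(BJ)/def2-SVP in the gas phase.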